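Across this step the bonding stays put: every atom keeps its partners, and start and end are drawn alike. Take `CCS(=O)(=O)NC(=O)C[S:4][c:6]1nn[c:5](Br)[n:7]1-[c:8]1[cH:2]cc(C2CC2)c2cccc[c:3]21` and `Cn1ccc2c(Oc3ccc(NC(=O)c4cc5ccc[n:12][c:16]5[n:18](-[c:14]5[cH:13]cc(Br)c[c:15]5[F:10])[c:9]4=[O:17])cc3F)ccnc21`. In each the step is a turn about the single bond between two aromatic rings, through the point where they lie in one plane.

Notes to self: read the flanks first, then the numbers. In outline the moving parts look alike, each a ring nitrogen bonded to a ring carbon, with a neighbour on each flank of both rings. The ring systems differ, though. In compound P, N7 sits in a triazole and C8 in a naphthalene unit. In compound Q, N18 sits in a pyridone fused to a pyridine, and C14 sits in a benzene ring. Around N7-C8 of compound P, C3 belongs to a fused ring, C2 bears a hydrogen, C6 bears a sulfur substituent and C5 bears a bromine. Around N18-C14 of compound Q, C9 bears a carbonyl oxygen, C16 belongs to a fused ring, C13 bears a hydrogen and C15 bears a fluorine.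

The far ends differ as well. The sulfur arm of compound P runs on through a carbonyl to a sulfonyl nitrogen and ends in an ethyl group. The amide on the pyridone of compound Q leads to a fluorinated phenyl ring, then through an ether oxygen to a methylated azaindole.

Which ring edges have to slide past each other at the top? At the transition state C6 of compound P faces C2 and C5 faces C3. Going through the plane brings C16 of compound Q past C13 and C9 past C15.

Now the calculation. The medium is the gas phase, the energy electronic, the zero the starting minimum. OrbMol v2, a neural network potential taught on ωB97M-V/def2-TZVPD results, gave the structures and energies; each barrier comes from one starting conformer only. In each case one way over the top was computed, and others may exist.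

Compound P first. At the transition state the angle between the two ring planes of compound P comes to 13°; it is about 80° in the form it leaves and about 80° in the form it reaches. At the transition state S4···H2 of compound P is down to 2.21 Å. The path tops out at a barrier of 37.6 kcal/mol for compound P. The second minimum of compound P sits 1.5 kcal/mol above the first.

Then compound Q. The angle between the two ring planes of compound Q goes from about 90° in the form it leaves to 11° at the transition state and to about 80° in the form it reaches. The dihedral angle C16-N18-C14-C15 of compound Q is 172° at the transition state. N12···H13 of compound Q closes to 2.19 Å at the transition state. The nearest approach on the other side of compound Q is O17···F10 at 2.41 Å. N18-C14 of compound Q reads 1.44 Å at the transition state, against 1.43 Å in the form it leaves and 1.43 Å in the form it reaches. The angle N18-C14-C13 of compound Q is 121° in the form it leaves, 119° at the transition state and 121° in the form it reaches. The path runs through a saddle point 26.0 kcal/mol above the start for compound Q. Start and end of compound Q differ by 0.0 kcal/mol and count as level.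

Which of the pair pays the higher price for reaching the plane? Compound P has the higher barrier, 11.6 kcal/mol above that of compound Q. More than the nearest groups differs between them.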